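In `C/[C:3](N)=[C:5](/C)[CH:8](O)[OH:7]>>C[C:3](N)([OH:7])/[C:5](C)=[CH:8]/O`, C3 bears an amino group and a methyl group, its double-bond partner C5 bears a methyl group, and C5 is also bonded to C8, which bears one hydrogen and two hydroxyl groups, O7 being the oxygen of one of them. In this step a carbon-oxygen bond forms, a carbon-oxygen bond breaks, a carbon-carbon single bond becomes a double bond and a carbon-carbon double bond becomes a single bond; the steps of its class, steps that start from one molecule, taken from two public data sets and computed anew, all share this pattern of bonds between the same elements. The class takes in which changing bonds share an atom and leaves out all else in a structure; in size the members go up to 10 non-hydrogen atoms. The reactant is an open-chain molecule of eight non-hydrogen atoms. Its amino group stands directly on the double bond, which marks it as an enamine, and the two hydroxyl groups on one carbon mark C8 as the carbon of a geminal diol. Neither C3 nor C5 bears a hydrogen. The reacting atoms are C3, C5, C8 and O7, joined as a chain that runs from C3 through C5 and C8 to O7. The C3-O7 bond forms between the two ends of that chain, and the C8-O7 bond breaks. O7 keeps its hydrogen, and its carbon partner changes from C8 to C3. The C5-C3 bond drops to a single bond and the C8-C5 bond rises to a double bond. At the saddle point, C3, C5, C8 and O7 form a ring of four atoms. New in the product are the C3-O7 bond and the C8-C5 double bond. C3 now bears the amino group, the methyl group and the hydroxyl group of O7 besides its bond to C5, which makes it a hemiaminal carbon. C8 now bears one hydrogen and one hydroxyl group on its double bond, which makes the product an enol. In this class one molecule passes through the saddle point; its barriers here are measured from the minimum at the reactant end of the path, at B3LYP-D3(BJ)/def2-SVP, on that level's own geometries and harmonic frequencies, the gas ideal at 1 atm, 298.15 K. A Gibbs free energy of activation adds to the electronic barrier the changes in zero-point energy, thermal enthalpy and, times minus the temperature, entropy. This step's barrier goes from 53.1 kcal/mol in electronic energy to 52.5 kcal/mol in free energy: by -0.6 kcal/mol. 284 steps of the class are counted: their median correction is -2.2 kcal/mol, and four of five run from -3.3 kcal/mol to -0.7 kcal/mol; this step's correction lies over that range. With only the electronic barrier of a further step in hand: take off 2.2 kcal/mol, keep 1.5 kcal/mol as margin; at least four of five counted steps lay inside. For this step the median correction gives 50.9 kcal/mol, the computed barrier 52.5 kcal/mol: a gap of 1.6 kcal/mol, outside the margin.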